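The bonds are the constant here: every atom keeps its partners, and start and end are drawn alike. Take `[NH:2]([C:6](=[O:3])c1[n:1]c2c(cccc2O)cc1)[c:4]1c(cccc1)C(F)(F)F`, case A, and `c1cc2n(cc(C(=O)[c:11]3[c:8](nn(n3)-c3ccccc3)[NH:13][C:14]([c:7]3c(N)[nH]n[cH:12]3)=[O:10])c2cc1)C`, case B. In each the step is a rotation about the carbon-nitrogen bond in an N-aryl amide. Both drawings put a carbonyl carbon between an aromatic ring and a nitrogen that carries a hydrogen and another aromatic ring. The neighbours differ. In case A, C6 sits on a quinoline carbon bonded to ring nitrogen N1, with a hydroxyl group on the other ring, and C4 belongs to a benzene ring with a trifluoromethyl group on the adjacent carbon. In case B, C14 sits on C7 of a pyrazole ring with an amino group on the adjacent carbon, and C8 belongs to a triazole ring carrying a phenyl group, its neighbour C11 bearing a ketone linked to a methylated indole. Behind the structures and energies stands OrbMol v2, a neural network potential.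

Case A first, geometry before any energy. In the form it leaves C4 of case A stands on the side of O3, and in the form it reaches H2 does. In the form it leaves C6-N2 of case A is 1.36 Å, at the transition state 1.44 Å, in the form it reaches 1.37 Å. The group joined through N2-C4 of case A turns as well. H2···N1 of case A goes from 2.1 Å in the form it leaves to 2.8 Å at the transition state and to 3.8 Å in the form it reaches. The scale is gas-phase electronic energy, from the starting form. The computed path gives a barrier of 16.8 kcal/mol for case A. Each barrier comes from one starting conformer only. The second minimum of case A sits 6.0 kcal/mol above the first. The potential imitates ωB97M-V/def2-TZVPD.

Case B next, read at the same points. C8 and H13 of case B trade places: C8 is on the side of O10 in the form it leaves, H13 in the form it reaches. C14-N13 of case B goes from 1.38 Å in the form it leaves to 1.45 Å in the transition state and to 1.39 Å in the form it reaches. At the saddle point the dihedral angle O10-C14-N13-H13 of case B comes to 69°; it is about 175° in the form it leaves and about 10° in the form it reaches. The torsion O10-C14-N13-C8 of case B moves from about 0° through -64° at the saddle to about -145°. At the saddle point both groups on N13 of case B lean toward O10, one on each face of the carbonyl plane. The sum of the three bond angles at N13 of case B is 360° in the form it leaves, about 345° at the saddle point and 356° in the form it reaches. At the transition state the tilt about C8-N13, counted from flat, of case B comes to about 30°; it is about 5° in the form it leaves and about 10° in the form it reaches. The twist about C14-C7 (zero when flat) of case B goes from about 5° in the form it leaves to about 5° in the transition state and to about 15° in the form it reaches. The computed path here gives a 10.9 kcal/mol barrier for case B. The step of case B ends 3.0 kcal/mol above its start. That leaves 7.9 kcal/mol for the reverse step of case B.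

From case B to case A the barrier goes up by 5.9 kcal/mol. The quinoline nitrogen N1 belongs to case A alone, and the amino group on the pyrazole to case B alone. The molecules differ in more than the groups beside the axis. The indole, the phenyl group and the hydroxyl group all belong to that remote part. One transition state was found in each molecule, and others may exist.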